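What does swapping the side group on the alkyne, methoxymethyl for methoxycarbonyloxy, do to the azide ring closure?

Start with what stays the same. Both reactions use the azide `CS(=O)(=O)N=[N+]=[N-]` and a terminal alkyne. The methoxycarbonyloxy member runs as `CS(=O)(=O)[N:5]=[N+:3]=[N-:7].COC(=O)OC[C:4]#[CH:1]>>COC(=O)OC[c:4]1[n:7][n:3][n:5](S(C)(=O)=O)[cH:1]1`, and the methoxymethyl member runs as `CS(=O)(=O)[N:5]=[N+:3]=[N-:7].COCC[C:4]#[CH:1]>>COCC[c:4]1[n:7][n:3][n:5](S(C)(=O)=O)[cH:1]1`. Read the labels across the two drawings and you find the same atoms doing the same work. N5, the nitrogen that carries the sulfonyl group, bonds to the terminal carbon C1. N7, at the other end of the azide, bonds to the inner alkyne carbon C4. Two bonds form in each reaction, and the triple bond C1-C4 ends up inside the new ring. That ring, as drawn in each product, has five atoms: three nitrogens and two carbons.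

Now look at what differs. C4 carries a methylene group in both members, and that methylene carries the varied group. The change stands one atom away from C4, on an atom that forms no new bond. Does a change at that position reach the barrier, and does it reach the transition state itself?

Take the barrier to begin with. Energies are given in electronic energy at ωB97M-V/def2-TZVP//B3LYP-D3(BJ)/def2-SVP in the gas phase and a barrier is counted from the separated molecules, unless something else is named. In the calculation, from the methoxymethyl member to the methoxycarbonyloxy member the barrier in electronic energy above the separated molecules at ωB97M-V/def2-TZVP//B3LYP-D3(BJ)/def2-SVP in the gas phase goes down by 2.3 kcal/mol, from 21.1 kcal/mol to 18.8 kcal/mol.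

Next, open up each transition state. Charges are IAO charges and bond orders are Wiberg bond orders in the IAO basis, at B3LYP-D3(BJ)/def2-SVP. The side chain hangs from C4. How far has N7-C4 come, measured against N5-C1 at the other end of the alkyne? For the two members in turn, N5-C1 and N7-C4 are about equally far along at the transition state of the methoxymethyl member, and N5-C1 and N7-C4 are about equally far along at the transition state of the methoxycarbonyloxy member. Now set the two members side by side: the two members are about the same in the share of its change in bond order that N5-C1 has made, the share of its change in bond order that N7-C4 has made, the charge on N5, the charge on N7 and the charge on C1, all at the transition state. On the position along the path, the transition state is early in both members.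

That leaves the carbon that bears the chain. The charge on C4 at the transition state of the methoxymethyl member, -0.04 e, is more positive than that at the transition state of the methoxycarbonyloxy member, -0.07 e.

And where does each step end? With the five-membered ring in place, the reaction energy in electronic energy between the separate, relaxed molecules of the two sides at ωB97M-V/def2-TZVP//B3LYP-D3(BJ)/def2-SVP in the gas phase for the methoxymethyl member, -66.3 kcal/mol, is higher than that for the methoxycarbonyloxy member, -69.7 kcal/mol.

Last, the two barriers once again: the barrier in electronic energy above the separated molecules at B3LYP-D3(BJ)/def2-SVP in the gas phase for the methoxymethyl member, 13.8 kcal/mol, is higher than that for the methoxycarbonyloxy member, 12.1 kcal/mol.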